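Let us put the step on the board and read it slowly: `COC(=O)[c:7]1[n:2][cH:4][cH:6][n:5][n:9]1.CS[C:8](C)=[CH2:1]>>COC(=O)[C@@:7]12[N:2]=[CH:4][C@@H:6]([N:5]=[N:9]1)[C@@:8](C)(SC)[CH2:1]2`. We start with what sits on and next to the reacting atoms. The ring on the left has six atoms, three of them nitrogen. C7 carries the ester group and stands between N2 and N9. C6 carries a hydrogen and stands between C4 and N5. In the partner, C8 carries a methyl group and the methylthio group, while C1 is the methylene end with its two hydrogens.

Reading across the arrow, C7-C1 forms and C6-C8 forms. N2 and C4 link C7 to C6 along one side of the ring, and N5 and N9 link them along the other. In the product, these two pairs and the pair C1 and C8 are three bridges between C7 and C6. As drawn, N9-N5 rises to a double bond, N2-C4 rises to a double bond, and C1-C8 drops to a single bond.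

The step drawn here, read from left to right, is a Diels-Alder reaction of an azine with an alkene.

The drawing tells us which atoms join. It leaves the energy open. How high is the saddle point of this step? And how far does that figure move when we keep the structures and change the method?

We need one convention for the energies: what follows is electronic energy at ωB97M-V/def2-TZVP on geometries from B3LYP-D3(BJ)/def2-SVP in the gas phase wherever nothing else is named, with each barrier counted from the separated molecules. The saddle point gives us a 19.6 kcal/mol barrier in electronic energy above the separated molecules at ωB97M-V/def2-TZVP//B3LYP-D3(BJ)/def2-SVP in the gas phase.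

Now we turn to the second question and write the methods side by side. With the saddle point and the minima on both sides kept as optimised at B3LYP-D3(BJ)/def2-SVP, the barrier in electronic energy above the separated molecules in the gas phase comes to 14.6 kcal/mol at B3LYP-D3(BJ)/def2-SVP, 20.0 kcal/mol at M06-2X/def2-TZVP, 18.1 kcal/mol at ωB97X-D/def2-SVP and 19.6 kcal/mol at ωB97M-V/def2-TZVP. We can also read each entry against the method that produced the geometries. Take one comparison: in electronic energy in the gas phase, the change from B3LYP-D3(BJ)/def2-SVP to M06-2X/def2-TZVP//B3LYP-D3(BJ)/def2-SVP raises the barrier, counted from the separated molecules, by 5.4 kcal/mol. Beside it we write another: in electronic energy in the gas phase, the change from B3LYP-D3(BJ)/def2-SVP to ωB97X-D/def2-SVP//B3LYP-D3(BJ)/def2-SVP raises the barrier, counted from the separated molecules, by 3.5 kcal/mol.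

Where does the step lead? The path ends with a -1.0 kcal/mol reaction energy in electronic energy between the minima at the two ends of the path at B3LYP-D3(BJ)/def2-SVP in the gas phase. We also write a -9.4 kcal/mol reaction energy in electronic energy between the minima at the two ends of the path at ωB97M-V/def2-TZVP//B3LYP-D3(BJ)/def2-SVP in the gas phase.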